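The question: for the step `Clc1ccccc1[C:7]#[N+:10][CH-:4]/[CH:1]=[CH:8]\[CH3:3]>>Clc1ccccc1/[CH:7]=[N:10]/[CH:4]=[CH:1]\[CH:8]=[CH2:3]`, how high is the barrier, and how far does that number differ from one level of theory to another on a single set of optimised structures?

The bond H3-C7 has to form and the bond H3-C3 has to break. H3 starts on the methyl carbon C3 and has to arrive on C7, the carbon that carries the chlorine-bearing benzene ring. The chain of heavy atoms runs C3, C8, C1, C4, N10, C7, so H3 passes from one end of that chain to the other. Reading the two structures side by side, C3-C8 rises to a double bond, C1-C4 rises to a double bond, C8-C1 drops to a single bond and C7-N10 drops from a triple to a double bond. The reactant carries a formal positive charge on N10 and a formal negative charge on C4; the product carries no formal charges. The step drawn here, read from left to right, is a [1,6] shift of hydrogen from a methyl group, cis to the dipole on the far carbon of the vinyl group, to the nitrile carbon of a C-vinyl nitrile ylide, giving a 2-azatriene.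

The saddle point and the minima on both sides were optimised at B3LYP-D3(BJ)/def2-SVP, and every other level here is a single point on those structures. How high does the saddle point stand above the reactant at that level, and where does the product lie? What do the two single points give for the same structures?

Unless the sentence names something else, read every energy as electronic energy at B3LYP-D3(BJ)/def2-SVP in the gas phase and every barrier as measured from the reactant at its lowest located minimum. The calculation assigns the step a barrier that comes to 11.6 kcal/mol above the reactant at its lowest located minimum, in electronic energy at B3LYP-D3(BJ)/def2-SVP in the gas phase. For the step as a whole there is a -26.7 kcal/mol reaction energy between the reactant and the product, each at its lowest located minimum, in electronic energy at B3LYP-D3(BJ)/def2-SVP in the gas phase.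

Now the structures stay as they are and the energies are taken anew. The first of the two single points gives the step a barrier that comes to 13.7 kcal/mol above the reactant at its lowest located minimum, in electronic energy at M06-2X/6-31G(d)//B3LYP-D3(BJ)/def2-SVP in the gas phase. Beside that barrier stands a -29.7 kcal/mol reaction energy between the reactant and the product, each at its lowest located minimum, in electronic energy at M06-2X/6-31G(d)//B3LYP-D3(BJ)/def2-SVP in the gas phase. Going from B3LYP-D3(BJ)/def2-SVP to M06-2X/6-31G(d)//B3LYP-D3(BJ)/def2-SVP, in electronic energy in the gas phase, raises the barrier, counted from the reactant at its lowest located minimum, by 2.1 kcal/mol.

What does the second single point give for the same three structures? It assigns the step a barrier that comes to 13.8 kcal/mol above the reactant at its lowest located minimum, in electronic energy at ωB97M-V/def2-TZVP//B3LYP-D3(BJ)/def2-SVP in the gas phase. Beside that barrier stands a -30.3 kcal/mol reaction energy between the reactant and the product, each at its lowest located minimum, in electronic energy at ωB97M-V/def2-TZVP//B3LYP-D3(BJ)/def2-SVP in the gas phase. Going from B3LYP-D3(BJ)/def2-SVP to ωB97M-V/def2-TZVP//B3LYP-D3(BJ)/def2-SVP, in electronic energy in the gas phase, raises the barrier, counted from the reactant at its lowest located minimum, by 2.2 kcal/mol.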